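You ask where the boron goes, and the answer starts with the groups next to the copper in this step, `[Cu:5]<-1(<-[CH:4](CN2C(S/C(=C\c3ccc(OCCCN(C)C)cc3)C2=O)=S)=[CH2:2]1)(<-[P:3](c1ccccc1)(c1ccccc1)c1ccccc1)[B:1]1OCCO1>>[Cu:5]([C@H:4]([CH2:2][B:1]1OCCO1)CN1C(=S)S/C(C1=O)=C\c1ccc(cc1)OCCCN(C)C)<-[P:3](c1ccccc1)(c1ccccc1)c1ccccc1`. In the starting complex Cu5 holds triphenylphosphine and a boryl group. The boron B1 sits in a dioxaborolane ring, and the phosphorus is labelled P3. Beside these groups lies a terminal alkene, held side-on through C4 and C2. That alkene is an allyl group on the ring nitrogen of a rhodanine, and the rhodanine carries a benzylidene with a dimethylaminopropoxy tail on its aryl ring.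

What happens here is the shift of a boryl group from copper to the end carbon of a bound alkene. In the drawing C2-B1 forms, and Cu5-B1 and Cu5-C2 break. The end drawing is an alkyl copper, with Cu5 on C4, a stereocentre that also carries the methylene leading to the rhodanine nitrogen, and with the phosphine still on the metal.

The drawing leaves some questions open. Does the boron have a second way onto the alkene? The drawing fixed the direction of addition, the calculation did not choose it, and the direction with Cu5 on C2 is not told here. Can the thione or the benzylidene alkene take the boryl group instead? No other reactive group of the molecule was examined. Which spin state does the copper hold along the path? The complex was treated as a singlet at all three points.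

OrbMol v2 (a neural network potential) supplied energies and coordinates; OrbMol v2 was fitted to ωB97M-V/def2-TZVPD, and a small network taught at this level on similar steps corrected energies and geometries alike.

Now follow the boron along the path. Cu5-B1 is 2.04 Å both in the first minimum and at the transition state. Turn next to the side-on hold at the end carbon. In the first minimum Cu5-C2 is 2.05 Å, at the saddle point 1.98 Å, in the second minimum 2.90 Å. In the second minimum C2-B1 stands at 1.56 Å. How far has the new bond come at the top of the path? No length is given for C2-B1 in the transition state, where the method is less sure. The alkene link itself gives a view of that moment. At the saddle point C4-C2 comes to 1.48 Å; it is 1.38 Å in the first minimum and 1.56 Å in the second minimum. Now take the carbon that keeps the metal. Cu5-C4 passes from 2.13 Å in the first minimum to 2.01 Å at the transition state and to 1.97 Å in the second minimum. The phosphine stays on copper from start to end. Cu5-P3 moves from 2.27 Å in the first minimum to 2.17 Å in the transition structure and to 2.21 Å in the second minimum.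

Last come the energies. Energies are gas-phase electronic energy, measured from the starting minimum. The complex passes over a barrier of 10.5 kcal/mol. The barrier comes from one initial conformer. Counted from the start, the final form is 22.3 kcal/mol lower, and the alkyl copper then faces a barrier that comes to 32.8 kcal/mol for the way back.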